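What do the drawn structures show? The methyl member is `C[CH2:8][CH:9](C)[NH:7][N:6]=O`, the hydrogen member `C[CH:9]([NH:7][N:6]=O)[CH3:8]`. In each, C9 carries C8, a methyl group and the nitrogen N7, and N7 is bonded to the nitroso nitrogen N6. The whole step of the methyl member is `C[CH2:8][CH:9](C)[NH:7][N:6]=O>>[H]/[N:7]=[CH:9]/C.C[CH2:8][N:6]=O`, and that of the hydrogen member is `C[CH:9]([NH:7][N:6]=O)[CH3:8]>>[H]/[N:7]=[CH:9]/C.O=[N:6][CH3:8]`.

Which bonds must change? C8-N6 forms, C9-C8 breaks and N7-N6 breaks. C9-N7, drawn single in the reactant, rises to a double bond in the imine `[H]/[N:7]=[CH:9]/C`, which both members give. The reacting atoms C8, C9, N7 and N6 make a ring of four atoms at the transition state. The second product is `CCN=O` in one case and `CN=O` in the other.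

Where does the one change sit? It sits on C8 itself, the carbon that gives up one bond and receives another. C8 is a methylene carbon bearing a methyl group in one reactant and a plain methyl carbon in the other.

What would one expect from that? The forecaster pictured the migrating carbon as held by two partial bonds at the saddle point. It reasoned that this carbon would carry some electron deficiency, and that an added methyl group should stabilise such a centre. The forecaster judged that the effect would be limited in size, since it thought the transition state not strongly polarised. It therefore expected the ethyl group to be the better migrating group.

How high are the barriers? For the energies, what follows is electronic energy at B3LYP-D3/TZVP in the gas phase wherever nothing else is named, with each barrier counted from the reactant as the data set optimised it on its own. The energies are the RGD1 data set's own, at B3LYP-D3/TZVP; the set assigned each saddle point to its reaction with a trained classifier and reports no path followed from any of them at a DFT level; bond orders and charges are ours, at B3LYP-D3(BJ)/def2-SVP on the data set's geometries. On which barrier comes out where: the blind forecast that the methyl member would have the lower barrier holds: the barrier in electronic energy at B3LYP-D3/TZVP in the gas phase (above the reactant as the data set optimised it on its own) for the methyl member, 72.3 kcal/mol, is lower than that for the hydrogen member, 73.7 kcal/mol. The calculation gives the difference directly: the barrier in electronic energy at B3LYP-D3/TZVP in the gas phase (above the reactant as the data set optimised it on its own) of the methyl member lies 1.4 kcal/mol below that of the hydrogen member. On the size of the gap: the blind forecast of 2.0 kcal/mol for the gap by which the methyl member would lie below the other, both barriers taken in electronic energy at B3LYP-D3/TZVP in the gas phase (above the reactant as the data set optimised it on its own), came out 0.6 kcal/mol too large, which counts as a hit.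

What does each saddle point look like? For the terms used, by bond order is meant the Wiberg bond order in the IAO basis, by charge the IAO charge, at B3LYP-D3(BJ)/def2-SVP on the data set's geometries. The group stands on C8. The two bonds at that carbon are C9-C8 and C8-N6. For one member the calculation finds that at the transition state of the methyl member, C9-C8 is further along than C8-N6. For the other, C9-C8 is further along than C8-N6 at the transition state of the hydrogen member. On its position, the transition state is central in both members. Set side by side, the two members are about the same in the share of its change in bond order that C8-N6 has made, the share of its change in bond order that C9-C8 has made, the share of its change in bond order that N7-N6 has made, the charge on C9 and the charge on N7, all at the transition state.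

What differs in the charges? On the substituted carbon, the charge on C8 at the transition state of the hydrogen member, -0.47 e, is more negative than that at the transition state of the methyl member, -0.30 e. On its new partner, the charge on N6 at the transition state of the methyl member, 0.16 e, is more negative than that at the transition state of the hydrogen member, 0.19 e.

What of the product side? The calculation finds that the reaction energy in electronic energy at B3LYP-D3/TZVP in the gas phase (between the molecules of the two sides, each as the data set optimised it on its own) for the hydrogen member, 29.1 kcal/mol, is higher than that for the methyl member, 26.8 kcal/mol.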